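A student asks: how high is the barrier of this step, when one saddle point can be quoted as several different numbers?

Let us begin with the drawing: `COC(=O)C[N+:5](=[CH2:9])[O-:4].CC(C)[C:3]#[CH:6]>>COC(=O)C[N:5]1[CH2:9][CH:6]=[C:3](C(C)C)[O:4]1`. N5 carries a positive formal charge and O4 a negative one. C9 is a bare methylene end, double-bonded to N5, and N5 also bears a carbon that holds the ester group. On the other molecule, C3 carries the isopropyl group, while C6 is the terminal carbon with one hydrogen. Two bonds form, C9-C6 and O4-C3, and they close a ring of five atoms. C9-N5 drops to a single bond, and C3-C6 drops from a triple to a double bond.

As drawn, from left to right, this step is a 1,3-dipolar cycloaddition of a nitrone to an alkyne.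

The forecaster reasoned that this small, open nitrone should face a lower barrier than a carbon-substituted one. It expected the alkyl-bearing alkyne to bring no activation of its own. The forecaster judged that the remote ester group would exert a mild inductive pull. On the energy of the whole step, the forecaster reasoned that the new sigma bonds should outweigh the weak pi bonds given up.

To fix our terms, the level is ωB97M-V/def2-TZVP//B3LYP-D3(BJ)/def2-SVP in the gas phase, the energies are given in electronic energy and a barrier is counted from the separated molecules, unless something else is named. The calculation arrives at a barrier of 9.8 kcal/mol above the separated molecules, in electronic energy at ωB97M-V/def2-TZVP//B3LYP-D3(BJ)/def2-SVP in the gas phase. The blind forecast of 14.0 kcal/mol for the barrier in electronic energy above the separated molecules at ωB97M-V/def2-TZVP//B3LYP-D3(BJ)/def2-SVP in the gas phase lies 4.2 kcal/mol over the calculated value.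

Now we can climb a ladder of energy kinds. Zero-point energy is the vibrational energy that a molecule keeps even in its lowest state. With that term included, the step shows a barrier of 11.2 kcal/mol above the separated molecules, in electronic energy with zero-point energy at ωB97M-V/def2-TZVP//B3LYP-D3(BJ)/def2-SVP in the gas phase. The next rung holds a barrier of 10.6 kcal/mol above the separated molecules, in enthalpy at ωB97M-V/def2-TZVP//B3LYP-D3(BJ)/def2-SVP in the gas phase. One rung on stands a barrier of 24.6 kcal/mol above the separated molecules, in free energy (harmonic, 1 atm) at ωB97M-V/def2-TZVP//B3LYP-D3(BJ)/def2-SVP in the gas phase. Changing the treatment of the low modes gives a barrier of 25.1 kcal/mol above the separated molecules, in free energy (low modes after Grimme, 1 atm) at ωB97M-V/def2-TZVP//B3LYP-D3(BJ)/def2-SVP in the gas phase. Going back to the harmonic modes and changing the standard state gives a barrier of 22.7 kcal/mol above the separated molecules, in free energy (harmonic, 1 M) at ωB97M-V/def2-TZVP//B3LYP-D3(BJ)/def2-SVP in the gas phase. Both changes at once give a barrier of 23.2 kcal/mol above the separated molecules, in free energy (low modes after Grimme, 1 M) at ωB97M-V/def2-TZVP//B3LYP-D3(BJ)/def2-SVP in the gas phase.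

The other choice is where the count begins. Starting from the minimum at the reactant end of the path, the same saddle point stands at a barrier of 16.2 kcal/mol above the complex of the two partners, in electronic energy at ωB97M-V/def2-TZVP//B3LYP-D3(BJ)/def2-SVP in the gas phase. From that same start, the free-energy ladder includes a barrier of 18.6 kcal/mol above the complex of the two partners, in free energy (harmonic, 1 M) at ωB97M-V/def2-TZVP//B3LYP-D3(BJ)/def2-SVP in the gas phase. Counted from the complex of the two partners the barrier in electronic energy at B3LYP-D3(BJ)/def2-SVP in the gas phase is 9.2 kcal/mol higher than counted from the separated molecules. The depth of the complex is no sharp number here: in a double-zeta basis close partners borrow each other's basis functions, and that lowers both the complex and the transition state by a few kcal/mol against the separated molecules.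

Finally, where does the step lead? The geometry method shows a reaction energy of -47.1 kcal/mol between the minima at the two ends of the path, in electronic energy at B3LYP-D3(BJ)/def2-SVP in the gas phase. The path ends with a reaction energy of -49.0 kcal/mol between the minima at the two ends of the path, in electronic energy at ωB97M-V/def2-TZVP//B3LYP-D3(BJ)/def2-SVP in the gas phase. The two sides show a reaction energy of -55.3 kcal/mol between the separate, relaxed molecules of the two sides, in electronic energy at ωB97M-V/def2-TZVP//B3LYP-D3(BJ)/def2-SVP in the gas phase. The blind forecast of -36.0 kcal/mol for the reaction energy in electronic energy between the separate, relaxed molecules of the two sides at ωB97M-V/def2-TZVP//B3LYP-D3(BJ)/def2-SVP in the gas phase lies 19.3 kcal/mol over the calculated value.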